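The question asks what changes in the step `C=C[CH2:7][NH:3][C:8](C)(C)[CH2:4]C>>C=C/[CH:7]=[NH+:3]/[C-:8](C)C.C[CH3:4]`, and where its barrier stands among the steps of its class. The bond C4-H7 has to be made, and the bonds C8-C4 and C7-H7 have to be broken. A class means here the same pattern of bonds that form, break or change their order, between the same elements; its members are steps of two public data sets, computed anew.

The reactant is a single molecule, a secondary amine. N3 bears one hydrogen and links two carbon groups. On one side stands C7, a methylene carbon that carries H7, another hydrogen and a vinyl group. On the other side stands C8, a quaternary carbon that carries N3, two methyl groups and an ethyl group. The ethyl group is joined to C8 through its methylene carbon C4, and C4 carries two hydrogens and a methyl group. In the chain of heavy atoms, N3 and C8 stand between C7 and C4.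

C8-C4 breaks, so the ethyl group leaves C8. C7-H7 breaks, so H7 leaves C7. C4-H7 forms, so the ethyl group takes up H7 at C4 and becomes ethane, `CC`. One molecule thus gives two. The other product, `C=C/[CH:7]=[NH+:3]/[C-:8](C)C`, has a new double bond between C7 and N3, a positive formal charge on N3 and a negative formal charge on C8. C7 now bears one hydrogen and the vinyl group, while C8 bears two methyl groups and a lone pair. The two formal charges sit in this one molecule, which is neutral overall. Between N3 and C8 the bond is drawn single on both sides.

Gas phase, electronic energies, barriers from the minimum at the reactant end of the path; the geometries come from B3LYP-D3(BJ)/def2-SVP. This step's barrier reads 70.9 kcal/mol at B3LYP/def2-SVP and 70.2 kcal/mol at B3LYP-D3(BJ)/def2-SVP, a move by -0.7 kcal/mol. Of its class 79 steps are computed alike: for them that move has a median of -0.2 kcal/mol, and eight of ten lie between -0.6 kcal/mol and +0.7 kcal/mol: this step lies under the lower end of that span. The class's median move, -0.2 kcal/mol, is small: what counts on a next step of this class computed alike is the allowance: the barrier at B3LYP/def2-SVP with the median added came within 0.9 kcal/mol of the barrier at B3LYP-D3(BJ)/def2-SVP in eight of ten or more of these steps. This step's own sum, 70.7 kcal/mol, misses its barrier at B3LYP-D3(BJ)/def2-SVP by 0.5 kcal/mol: within the allowance; that allowance is the span's longer side: a step can lie beyond the nearer end of the span and within the allowance; taken as it is, the barrier at B3LYP/def2-SVP misses that at B3LYP-D3(BJ)/def2-SVP by 0.7 kcal/mol; this step is one of the 79 steps counted. This step's barrier is better taken from ωB97M-V/def2-TZVP, which on the same geometries gives 79.6 kcal/mol.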